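`[H]/N=[C:2]([C:7](N)=O)/[CH:8]=[N:1]/C`

Four atoms, one ring: C7, C2, C8 and N1. Every bond that changes lies inside it. The reaction as drawn: `[H]/N=[C:2]([C:7](N)=O)/[CH:8]=[N:1]/C>>C[N:1]([C:7](N)=O)[CH:8]=[C:2]=N`.

I read the left side. C2 carries three things: the nitrogen with its hydrogen, the amide carbon C7, and C8. C8 has a double bond to N1. N1 carries the methyl group. Now I read the right side. C7 stands on N1, which still carries its methyl group. C8 has a double bond to C2. C2 has a double bond to the nitrogen that it kept, and that bond is double on both sides. So the amide group has changed places: it starts on C2 and ends on N1.

I list the changes and commit to them. C7-N1 forms. C7-C2 breaks. C8-N1 drops to a single bond. C2-C8 rises to a double bond. One bond forms and one breaks at the same atom, C7. Two things stay open for me: the position of the transition state, and the timing of the two bonds at C7.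

I fix my terms now. Unless something else is named, an energy here is an electronic energy at B3LYP-D3(BJ)/def2-SVP in the gas phase, and a barrier is counted from the minimum at the reactant end of the path. The bond orders are of Wiberg's kind, in the IAO basis and the charges are IAO charges.

I look at C7, with N1 and C2 as its two partners. In the calculation, at 1% of the stretch of the path in which the bonds change the electronic energy at B3LYP-D3(BJ)/def2-SVP in the gas phase is 31.3 kcal/mol above the minimum at the reactant end of the path, with C7-N1 at 2.27 Å (bond order 0.06), C7-C2 at 1.57 Å (0.88).

Now the top of the climb. Where does the transition state lie? The transition state comes at 43% of the stretch of the path in which the bonds change. Judged by how far the bond changes have come, the transition state is late. How high is it? The calculation gives a barrier of 73.5 kcal/mol in electronic energy above the minimum at the reactant end of the path at B3LYP-D3(BJ)/def2-SVP in the gas phase. Beside it stands a barrier of 74.3 kcal/mol in electronic energy above the minimum at the reactant end of the path at ωB97M-V/def2-TZVP//B3LYP-D3(BJ)/def2-SVP in the gas phase. The path has a single stage.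

Back to C7, the atom where one bond forms and the other breaks. Do C7-N1 and C7-C2 change together, or one after the other? Along the path C7-N1 and C7-C2 change together. C7-N1 reaches half of its change at 37% of the stretch of the path in which the bonds change, and C7-C2 reaches half of its change at 40% of that stretch.

I take one more look at C7 and its two partners. On the computed path, at 50% of the stretch of the path in which the bonds change the electronic energy at B3LYP-D3(BJ)/def2-SVP in the gas phase is 66.1 kcal/mol above the minimum at the reactant end of the path, with C7-N1 at 1.52 Å (bond order 0.87), C7-C2 at 2.22 Å (0.15).

At 50% of that stretch the path is not yet at its end: the energy there lies 51.3 kcal/mol above the minimum at the product end of the path. The calculation puts the whole step at a 14.8 kcal/mol reaction energy in electronic energy between the minima at the two ends of the path at B3LYP-D3(BJ)/def2-SVP in the gas phase.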